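Look at the reaction as drawn, and keep your eye on the groups around the two reacting atoms: `N#C[C@H]1C[C@@H]2[N:3]1[CH2:4]2>>N#C[C@H]1C[C@@H]2[NH+:3]1[CH-:4]2`. The steps classed with this one are steps that start from one molecule, taken from two public data sets and computed anew; they share one pattern of bonds with it: a hydrogen-nitrogen bond forms and a carbon-hydrogen bond breaks. The sorting looks at the changing bonds and at which of them share an atom, at nothing beyond in the molecule; the members hold up to 9 non-hydrogen atoms.

What do you see in the reactant? It is a bicyclic amine with a cyano group: a three-membered ring and a four-membered ring share one carbon-nitrogen bond. Where does the nitrogen stand? N3 is a ring-fusion atom, with three bonds to carbon and none to hydrogen. Its carbon neighbours are C4, the other ring-fusion carbon, and the ring carbon that bears the cyano group, which places that group one atom away from N3. And C4? It is the methylene corner of the three-membered ring, bonded to N3 and to the ring-fusion carbon, and it carries two hydrogens, one of them H4. The two reacting atoms are neighbours, joined by a single bond. Which bonds change? There are two, and both involve H4: C4-H4 breaks and N3-H4 forms. What is new in the product? N3 bears the former H4 and a formal positive charge, and C4 bears one hydrogen and a formal negative charge.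

One level throughout, B3LYP-D3(BJ)/def2-SVP, geometries and harmonic frequencies included; 298.15 K, an ideal gas at 1 atm; in this class one molecule passes through the saddle point; each barrier is taken from the minimum at the reactant end of the path. Three terms lead from the electronic barrier to the free energy of activation: zero-point energy, thermal enthalpy, and minus the temperature times the entropy, each as a change. In electronic energy the barrier is 67.5 kcal/mol, in free energy 63.9 kcal/mol: this step's correction comes to -3.6 kcal/mol. One molecule keeps its translation and nearly all its rotation: the entropy term alone comes to -0.1 kcal/mol. Over 197 counted steps of the class: a median correction of -3.7 kcal/mol, -4.4 kcal/mol to -3.0 kcal/mol for four in five; this step's correction lies inside that range. Taking 3.7 kcal/mol off the electronic barrier of each of these steps gave the one in free energy to within 0.7 kcal/mol in at least four cases in five: the margin to keep. For this step the median correction gives 63.8 kcal/mol, the computed barrier 63.9 kcal/mol: a gap of 0.1 kcal/mol, inside the margin.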